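`CC[C:8](C[CH2:5][OH:9])=[O:7]`

Student: In this hydrogen shuffle between the alcohol end and the ketone, what moves where, and where along the way does the energy peak?

Tutor: Start with the ring of six reacting atoms at the transition state. Walk round it: C8, O7, H9, O9, C5, H5, and back to C8. The reactant is `CC[C:8](C[CH2:5][OH:9])=[O:7]`, a ketone whose carbonyl carbon C8 is joined through one methylene group to the carbinol carbon C5. The product is `CC[CH:8](C[CH:5]=[O:9])[OH:7]`, where the roles of the two ends are exchanged. Two hydrogens cross the ring. H5 leaves carbon for carbon: C5-H5 breaks and C8-H5 forms. H9 leaves oxygen for oxygen: O9-H9 breaks and O7-H9 forms. The skeleton answers in kind. C5-O9 rises to a double bond. C8-O7 drops to a single bond.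

That leaves several things open. Where on the path does the transition state lie? How long are the four bonds to hydrogen there? Do the two bonds of H5 change side by side or one after the other? And how high is the barrier?

Two conventions before any numbers. On the measures of bonding, the bond orders are of Wiberg's kind, in the IAO basis and the charges are IAO charges. On the energies, what follows is electronic energy at B3LYP-D3(BJ)/def2-SVP in the gas phase wherever nothing else is named, with each barrier counted from the minimum at the reactant end of the path.

Now follow the path from the reactant end and stop at the top. As to its place, the transition state comes at 50% of the stretch of the path in which the bonds change. The things to look at there are the two hydrogens, each held between its old partner and its new one. In the optimised path, 50% into the stretch of the path in which the bonds change, the electronic energy at B3LYP-D3(BJ)/def2-SVP in the gas phase stands at 56.4 kcal/mol above the minimum at the reactant end of the path; C8-H5 is 1.56 Å long (bond order 0.35), O7-H9 is 1.10 Å long (0.56), C5-H5 is 1.40 Å long (0.49), O9-H9 is 1.39 Å long (0.30).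

For H5, your question about sequence has a direct answer: along the path C5-H5 and C8-H5 change together. For the pair of bonds at H9, the comparison at the top of the path is that at the transition state, O9-H9 and O7-H9 are about equally far along.

The height of the climb is then a barrier of 56.4 kcal/mol in electronic energy above the minimum at the reactant end of the path at B3LYP-D3(BJ)/def2-SVP in the gas phase. A single-point energy on the same geometry yields a barrier of 58.8 kcal/mol in electronic energy above the minimum at the reactant end of the path at ωB97M-V/def2-TZVP//B3LYP-D3(BJ)/def2-SVP in the gas phase.

Next, move on toward the product end. Look at the same four distances again, and ask which partner each hydrogen is now attached to and what separates it from the atom it left. Near the close of the stretch, 97% into the stretch of the path in which the bonds change, the electronic energy at B3LYP-D3(BJ)/def2-SVP in the gas phase stands at 23.6 kcal/mol above the minimum at the reactant end of the path; C8-H5 is 1.12 Å long (bond order 0.88), O7-H9 is 0.99 Å long (0.77), C5-H5 is 1.99 Å long (0.03), O9-H9 is 1.69 Å long (0.10).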